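`C[C@@:2]1(CC#N)[CH:5]=[CH:1][C:7]1=O`

The four-membered ring of the reactant concentrates its substituents on one atom: C2, a ring carbon with four carbon neighbours, bears a methyl group and a cyanomethyl group and is bonded directly to the carbonyl carbon C7. The other two ring atoms, C5 and C1, each carry one hydrogen and share the ring double bond. The step as drawn is `C[C@@:2]1(CC#N)[CH:5]=[CH:1][C:7]1=O>>C/[C:2](CC#N)=[CH:5]/[CH:1]=[C:7]=O`. The step drawn here, read from left to right, is an electrocyclic ring opening of a cyclobutenone to a vinylketene.

Reading across the arrow, C7-C2 breaks and no new bond forms. C5-C2 rises to a double bond, C7-C1 rises to a double bond, and C1-C5 drops to a single bond. The ring thus becomes an open chain. What remains open is how far the breaking bond has stretched at the saddle point, how the other ring bonds stand there, and whether charge gathers at either end of the bond that breaks.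

In what comes next, by bond order is meant the Wiberg bond order in the IAO basis, by charge the IAO charge, at B3LYP-D3(BJ)/def2-SVP. The calculated path begins with C7-C2 measuring 1.58 Å at the reactant end of the path and continues to C7-C2 measuring 2.13 Å at the transition state. For the breaking bond, the optimised structure has a bond order of 0.40 for C7-C2, and C7-C2 stands at 59% of its change in bond order. The three other ring bonds show a bond order of 1.33 for C7-C1, a bond order of 1.31 for C5-C2 and a bond order of 1.44 for C1-C5. Where between reactant and product does this structure lie? The saddle point is central, and the path has a single stage.

And the two ends of the breaking bond? The calculation places 0.37 e on C7 at the reactant end of the path and then 0.39 e on C7 at the transition state. At the other end, it places 0.00 e on C2 at the reactant end of the path and then -0.05 e on C2 at the transition state.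

How high is the barrier, and where does the step end? Here, unless the sentence names something else, read every energy as electronic energy at ωB97M-V/def2-TZVP on geometries from B3LYP-D3(BJ)/def2-SVP in the gas phase and every barrier as measured from the reactant at its lowest located minimum. The ring opening requires a 31.8 kcal/mol barrier at ωB97M-V/def2-TZVP//B3LYP-D3(BJ)/def2-SVP in the gas phase, in electronic energy, above the reactant at its lowest located minimum. The step ends with a reaction energy of -2.3 kcal/mol at ωB97M-V/def2-TZVP//B3LYP-D3(BJ)/def2-SVP in the gas phase, in electronic energy, between the reactant and the product, each at its lowest located minimum.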